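`CC[N:9]([SiH3:5])[C:2](C)=[O:1]>>CC/[N:9]=[C:2](\C)[O:1][SiH3:5]`

`C[C:2](=[O:1])[N:9](c1cccnc1)[SiH3:5]>>C/[C:2]([O:1][SiH3:5])=[N:9]\c1cccnc1`

The pair shown is made of two reactions of a single class: each time, from left to right as drawn, a 1,3-shift of a silyl group from nitrogen to oxygen.

The ethyl member and the 3-pyridyl member are built on one frame: a silyl group with its silicon Si5, a nitrogen N9, a carbon C2 that carries a methyl group, and an oxygen O1. On the left-hand side of each reaction, N9 holds three single bonds, to Si5, to C2 and to the varied group, and C2 is doubly bonded to O1, which bears nothing else. On the right-hand side, Si5 stands on O1, and N9 is doubly bonded to C2. Si5-O1 is a new bond on the right-hand side, and Si5-N9 is lost. C2-O1 drops to a single bond, and N9-C2 rises to a double bond. The one group that is changed is the group on N9: an ethyl group in the ethyl member, a 3-pyridyl group in the 3-pyridyl member. In both members and on both sides it stands directly on N9, an atom whose bonds change, and it is attached through a carbon atom. The 3-pyridyl group is a ring of six atoms, five of them carbon and one nitrogen. In that ring, one carbon separates the ring nitrogen from the carbon attached to N9.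

Reaction energies are ranked with their signs, the more negative being the lower, and not ranked at 1.0 kcal/mol or less apart; reactants and products keep their gas-phase structures, and the solvent model is applied to these in a single-point calculation; either member's reaction energy is a difference between the reactant and the product, each at its lowest located minimum: right-hand side less left-hand side; the four reaction energies are electronic energies, computed at B3LYP-D3(BJ)/def2-SVP.

For the reaction energy in the gas phase the calculation returns 5.8 kcal/mol for the ethyl member and 2.1 kcal/mol for the 3-pyridyl member, so that the 3-pyridyl member lies 3.7 kcal/mol lower.

The ethyl member's reaction energy in a conductor-like polarizable continuum model of acetonitrile amounts to 8.4 kcal/mol, the 3-pyridyl member's to 4.1 kcal/mol: the 3-pyridyl member is lower in reaction energy by 4.3 kcal/mol.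

On paper, the 3-pyridyl member's reaction forwards and the ethyl member's backwards add up to an exchange, whose energy is the 3-pyridyl member's reaction energy less the ethyl member's.

The shifts from the gas phase to the conductor-like model of acetonitrile are +2.6 kcal/mol (the ethyl member) and +2.0 kcal/mol (the 3-pyridyl member): the difference goes from -3.7 kcal/mol to -4.3 kcal/mol, a change of 0.6 kcal/mol.

The count for this class covers 216 pairs built from 160 reactions: a reaction energy shifts by 2.0 kcal/mol in the median, a difference by 0.4 kcal/mol (sizes only); eight in ten differences change by 0.6 kcal/mol at most; 95 pairs can be ranked in the gas phase, and in the conductor-like model of acetonitrile the ranking is unchanged in 68, reversed in none and lost, as too close, in 27; this pair is one of the pairs counted for the class.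

On a further pair from this class, take the difference in the conductor-like model of acetonitrile to be its value in the gas phase: within 0.6 kcal/mol of that value eight times out of ten; of the 95 ranked pairs the ranking survives in 68; a difference changes by 0.4 kcal/mol in the median, a reaction energy on its own shifts by 2.0 kcal/mol: at least twice as much; agreement between the two settings is counted; the accuracy of the continuum model is a separate matter.

The rule, applied to this pair, misses by 0.6 kcal/mol, within the 0.6 kcal/mol allowed; the ranking is the same both times: the 3-pyridyl member lies lower in the gas phase and in the conductor-like model of acetonitrile.

How often such an estimate holds was counted on some computed cases of the class; for further cases it may hold less often.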